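Question: for the step `C[C:4](=[CH2:6])/[C:3](C(F)(F)F)=[CH:9]\[CH3:7]>>C/[C:4]([CH3:6])=[C:3](\C(F)(F)F)[CH:9]=[CH2:7]`, which bonds change, how high is the barrier, and where along the path does the transition state lie?

The reactant is `[CH2:6]=[C:4](C)/[C:3](=[CH:9]\[CH3:7])C(F)(F)F` and the product is `[CH2:7]=[CH:9][C:3](=[C:4](C)[CH3:6])C(F)(F)F`. The answer starts from the groups on the reacting atoms. C3 carries the trifluoromethyl group and stands between C4 and C9. It is joined to C9 by a double bond and to C4 by a single bond. C4 carries a methyl group and the methylene end C6, with a double bond to C6. C9 bears one hydrogen and is joined to C7, a methyl carbon, and H7 is one of the hydrogens on C7. The chain C7, C9, C3, C4, C6 so holds five carbons, with C7 at one end and C6 at the other. Neither structure holds a ring. In the product, C4 carries two methyl groups, one of them C6, and is joined to C3 by a double bond, while C9 and C7 make up a vinyl group on C3.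

The two drawings differ at these bonds: H7-C7 breaks and H7-C6 forms. In the same step, C7-C9 rises to a double bond, C3-C4 rises to a double bond, C9-C3 drops to a single bond and C4-C6 drops to a single bond.

The step drawn here, read from left to right, is a [1,5]-sigmatropic hydrogen shift.

What remains open are the energy along the path and the place of the transition state. Here the level is B3LYP-D3(BJ)/def2-SVP in the gas phase, energies are told in electronic energy and a barrier is measured from the minimum at the reactant end of the path, save where something else is named. Bond orders are Wiberg bond orders in the IAO basis. The path has a single stage.

For the two bonds at H7, at 26% of the stretch of the path in which the bonds change, the electronic energy at B3LYP-D3(BJ)/def2-SVP in the gas phase is 23.9 kcal/mol above the minimum at the reactant end of the path, with H7-C6 at 1.77 Å (bond order 0.13), H7-C7 at 1.15 Å (0.80).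

How high is the barrier for moving H7 from C7 to C6? The calculation finds a barrier of 34.6 kcal/mol at B3LYP-D3(BJ)/def2-SVP in the gas phase, in electronic energy, above the minimum at the reactant end of the path. Beside it stands a barrier of 38.9 kcal/mol at ωB97M-V/def2-TZVP//B3LYP-D3(BJ)/def2-SVP in the gas phase, in electronic energy, above the minimum at the reactant end of the path.

Where on the path does the transition state for this transfer of H7 lie? 48% of the stretch of the path in which the bonds change lies before the transition state, and judged by how far the bond changes have come at the transition state, 51% on average (under 40% early, over 60% late), the transition state is central; the per cent of the stretch says where it lies on the way, which is another measure.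

For the same two bonds at H7, at 76% of the stretch of the path in which the bonds change, the electronic energy at B3LYP-D3(BJ)/def2-SVP in the gas phase is 22.8 kcal/mol above the minimum at the reactant end of the path, with H7-C6 at 1.13 Å (bond order 0.83), H7-C7 at 1.83 Å (0.10).

From the point at 76% of that stretch the energy has 20.1 kcal/mol yet to fall to the minimum at the product end of the path. The calculation gives a reaction energy of 2.7 kcal/mol at B3LYP-D3(BJ)/def2-SVP in the gas phase, in electronic energy, between the minima at the two ends of the path.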